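The bonds to be made and broken can be read from the labels: `c1(cnccc1)NC(c1cnc([c:4]c1N1C[C@@H](CC1)N)N(C[CH:9]=[CH2:3])C(=O)NCC)=O>>c1cncc(NC(=O)c2cnc3[c:4](c2N2CC[C@H](C2)N)[CH2:3][CH:9]CN3C(NCC)=O)c1`.

C3-C4 forms, joining C3, the methylene terminus of the allyl group, to C4, the pyridine ring carbon that carries the unpaired electron. No bond breaks as drawn. C3-C9 becomes single, and in the product the unpaired electron sits on C9.

The step is an attack of an aryl radical on an allyl group that makes a six-membered ring.

What sits around the reacting atoms? C4 lies between two substituted ring carbons: one bears the urea nitrogen that holds the allyl group, and the other bears the nitrogen of the aminopyrrolidine. C9 is joined through a methylene group to that urea nitrogen, and C3 stands on C9.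

How long is the allyl double bond? The calculation finds C3-C9 at 1.32 Å at the path's reactant end.

What do the two bonds look like at the transition state? How far apart are C3 and C4 there, and how much has C3-C9 stretched? The computed structure shows C3-C4 of length 2.23 Å in the transition state, alongside C3-C9 at 1.35 Å at the saddle.

The closed ring has C3-C4 measuring 1.51 Å at the product end, with C3-C9 at 1.48 Å at the path's end.

How high does the step climb, and where does it finish? Both geometries and energies are those of OrbMol v2, which is a neural network potential. For what comes next, the measure is gas-phase free energy (low modes treated after Grimme, 1 atm and 298 K), from the starting minimum. This step has a barrier that comes to 11.2 kcal/mol. It comes with a -28.7 kcal/mol reaction energy between the path's two minima. The barrier rests on a single starting conformer. The potential was built to copy ωB97M-V in def2-TZVPD.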